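To the forecaster, the first thing to see in `FC(F)(CO[C@:1](c1cnc2n(nc(c2-c2ccc(cc2)F)-c2ccc(S(=O)(=O)C)cc2)c1C)([NH2+:6]CCC)[O-:8])F.c1c[c:10]([nH:9]cc1)=[O:2]>>c1cc(ccc1-c1nn2c(c1-c1ccc(F)cc1)ncc(c2C)[C@:1](OCC(F)(F)F)([OH:8])[NH:6]CCC)S(C)(=O)=O.[c:10]1([OH:2])cccc[n:9]1` was a charge-separated species. The change drawn is a proton relay via 2-pyridone which converts a zwitterionic tetrahedral adduct into the neutral form.

On the left, C1 carries O8 with its negative charge and N6 with its positive charge, and H6 sits on N6. C1 also carries the trifluoroethoxy group and a fused ring system that bears the fluorophenyl group and the methylsulfonylphenyl group. The pyridone holds H9 on N9 and O2 on C10. Two bonds form, O8-H9 and H6-O2, and two break, N6-H6 and N9-H9. On the right, O8 carries the former H9 and N6 has lost its charge. The other ring now carries the former H6 on O2, and N9 bears no hydrogen.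

The forecaster reasoned that an oxide next to an ammonium should be very high in energy in the gas phase. The forecaster thought the trifluoroethoxy group and the electron-poor ring on C1 would stabilise it only modestly. It reasoned that neutralising such a species should be strongly downhill. It expected the pyridone to pay a small tautomerisation cost. The forecaster pictured the reactant in a shallow basin with O8 pulling hard on H9 and O2 pulling on H6. The forecaster concluded that the free-energy barrier should be easy to pay.

The forecaster reasoned that the two transfers should be uneven. It reasoned that the oxide was the strongest base present, so H9 should move first. The forecaster expected O8-H9 to be well developed at the transition state, though stretched. It pictured the pyridone becoming pyridonate-like as H9 left. It argued that only then would O2 be basic enough to draw H6 from N6. The forecaster concluded that H6-O2 should remain long at the transition state.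

Now the calculation. Both geometries and energies rest on OrbMol v2, a neural network potential. The zero is the starting minimum, with gas-phase free energy (low modes after Grimme, 1 atm and 298 K); at the start of the path the molecules lie together as one complex. The saddle point of this step comes with a barrier of 1.3 kcal/mol. The blind forecast of 2.5 kcal/mol for the barrier came out 1.2 kcal/mol too high. The barrier is counted from one arrangement and conformer of the partners, and a lower one is not ruled out.

Next come the bonds themselves, and GFN2-xTB gave the bond orders, of Wiberg's kind. The bond that breaks at N9 appears with an N9-H9 length of 1.05 Å at the reactant end of the path and N9-H9 measuring 1.32 Å at the saddle. The bond that breaks at N6 appears with N6-H6 at 1.05 Å at the reactant end and N6-H6 measuring 1.14 Å in the transition structure. N6-H6 at the saddle point, 1.14 Å, is shorter than N9-H9, 1.32 Å. In bond orders, the saddle point has N6-H6 with a bond order of 0.63 at the saddle and N9-H9 with a bond order of 0.39. At C1 and C10 the same structure has C1-O8 with a bond order of 1.13, C1-N6 with a bond order of 0.83 and O2-C10 with a bond order of 1.35.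

The new bond at O8 comes with O8-H9 with a bond order of 0.48. Its length appears as O8-H9 measuring 0.99 Å at the end of the path and O8-H9 measuring 1.17 Å at the saddle. The guess of 1.15 Å for O8-H9 turned out 0.02 Å too short.

The new bond at O2 comes with H6-O2 with a bond order of 0.25. Its length appears as H6-O2 measuring 1.00 Å in the path's last minimum and H6-O2 measuring 1.40 Å at the transition state. The guess of 1.45 Å for H6-O2 came out 0.05 Å too long. The potential mimics ωB97M-V/def2-TZVPD. One shift fitted to DFT on like steps lowered the energy of the saddle point by three tenths of a kcal/mol.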